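For the step `C[C:9](C)=[N+:8](c1cccc(F)c1)[BH3-:6]>>C[CH:9](C)[N:8](c1cccc(F)c1)[BH2:6]`, state which bonds change, where the transition state lies and how high the barrier is.

H6-C9 forms and B6-H6 breaks. In the reactant, H6 is one of three hydrogens on B6, and B6 carries a formal negative charge. B6 is bonded to N8, which carries a formal positive charge. N8 also bears the aryl ring and is double-bonded to C9, and C9 holds two methyl groups. The aryl ring is a six-membered ring with one fluorine, placed meta to the ring carbon attached to nitrogen. H6 therefore travels from B6 to C9, two atoms that are both bonded to N8.

In the product as drawn, C9 has four single bonds: to the two methyl groups, to the former H6 and to N8. C9-N8 drops to a single bond. B6 keeps its two remaining hydrogens and is still bonded to N8. Counting the formal charges, the reactant has one plus on N8 and one minus on B6, and the product has none, which leaves the molecule neutral on both sides of the arrow. Nothing changes at the aryl ring in the drawing, and the two methyl groups stay on C9.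

The step drawn here, read from left to right, is a hydride shift from boron to carbon in the Lewis adduct of a borane and an imine. The step starts from the Lewis adduct of the borane and the imine, and the B-N bond stays; this calculation treats that adduct alone, in the gas phase.

What the structures leave open is the height of the barrier and the place of the transition state on the path. What follows is electronic energy at B3LYP-D3(BJ)/def2-SVP in the gas phase wherever nothing else is named, with each barrier counted from the minimum at the reactant end of the path. Bond orders are Wiberg bond orders in the IAO basis and charges are IAO charges.

The atoms to watch are H6, B6 and C9: at 2% of the stretch of the path in which the bonds change the electronic energy at B3LYP-D3(BJ)/def2-SVP in the gas phase is 24.9 kcal/mol above the minimum at the reactant end of the path, with H6-C9 at 2.10 Å (bond order 0.05), B6-H6 at 1.24 Å (0.87).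

Where does the transition state lie? The transition state lies at 11% of the stretch of the path in which the bonds change. How far have the bond changes come there? Judged by how far the bond changes have come at the transition state, 11% on average (under 40% early, over 60% late), the transition state is early; the per cent of the stretch says where it lies on the way, which is another measure. How high is the barrier? The calculation assigns the step a barrier in electronic energy above the minimum at the reactant end of the path at B3LYP-D3(BJ)/def2-SVP in the gas phase that comes to 25.2 kcal/mol, with a barrier in electronic energy above the minimum at the reactant end of the path at ωB97M-V/def2-TZVP//B3LYP-D3(BJ)/def2-SVP in the gas phase that comes to 25.3 kcal/mol beside it. The path has a single stage.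

The same three atoms, H6, B6 and C9, come up again on the far side of the transition state: at 76% of the stretch of the path in which the bonds change the electronic energy at B3LYP-D3(BJ)/def2-SVP in the gas phase is 6.9 kcal/mol above the minimum at the reactant end of the path, with H6-C9 at 1.14 Å (bond order 0.79), B6-H6 at 1.76 Å (0.11).

The point at 76% of that stretch is not the path's end: its energy stands 31.1 kcal/mol above the minimum at the product end of the path. The calculation gives a reaction energy in electronic energy between the minima at the two ends of the path at B3LYP-D3(BJ)/def2-SVP in the gas phase that comes to -24.2 kcal/mol.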